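Bonds to make and break in `CCC[C:7](=[O:4])[CH2:2][B:9]1OCCCO1>>CCC[C:7]([O:4][B:9]1OCCCO1)=[CH2:2]`: B9-O4 has to form, B9-C2 has to break. As drawn, from left to right, this step is a 1,3-shift of boron from carbon to oxygen in an alpha-boryl ketone.

Start with the reactant, `CCC[C:7](=[O:4])[CH2:2][B:9]1OCCCO1`. It's a ketone: C7 carries the carbonyl oxygen O4, a propyl chain and the methylene carbon C2. C2 has two hydrogens and sits between C7 and boron. B9 has C2 and two oxygens as neighbours, and those oxygens belong to a six-membered ring of boron, two oxygens and three methylene carbons. Neither side carries a formal charge as drawn.

Now the other two bonds on the path, easy to forget when only watching boron. C2-C7 rises to a double bond. C7-O4 drops to a single bond.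

What's new in the product, `[CH2:2]=[C:7](CCC)[O:4][B:9]1OCCCO1`: O4 now bridges C7 and B9, and C2 is a terminal methylene end whose one heavy neighbour is C7.

Both barriers start from the reactant at its lowest located minimum; B3LYP-D3(BJ)/def2-SVP, gas phase, is the level of geometries, harmonic frequencies and energies alike; in this class one molecule passes through the saddle point. At absolute zero the vibrations still hold energy, the zero-point energy; its change up to the saddle point corrects the electronic barrier. This step's barrier is 28.2 kcal/mol in electronic energy and 26.9 kcal/mol with zero-point energy: a correction of -1.3 kcal/mol. 88 steps of the class are counted: their median correction is -1.4 kcal/mol, and four of five run from -2.0 kcal/mol to -0.1 kcal/mol; this step's correction lies inside that range. The electronic barrier of a further step, lowered by 1.4 kcal/mol, estimates the barrier with zero-point energy; the margin, 1.3 kcal/mol, was enough for at least four in five counted steps. Checked on this step itself: 26.8 kcal/mol from the rule, 26.9 kcal/mol from the calculation, a distance of 0.1 kcal/mol, inside the margin.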